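`c1ccc(C/[CH:1]=[S+:3]/[O-:4])cc1.FC(F)(F)[C:2]#[CH:8]`

Five atoms make up the ring in which the bonds change at the transition state: C1, S3 and O4 from one molecule, C2 and C8 from the other. C1, S3 and O4 belong to `c1ccc(C/[CH:1]=[S+:3]/[O-:4])cc1`, a chain of three atoms with a formal positive charge on S3 and a formal negative charge on O4. C1 is doubly bonded to S3 and carries one hydrogen and a benzyl group, which is a methylene linked to a phenyl ring. As drawn, the benzyl group stands trans to O4 across that double bond. S3 and O4 carry no further substituents. C2 and C8 belong to `FC(F)(F)[C:2]#[CH:8]`, in which a triple bond joins them. C2 carries a trifluoromethyl group, and C8 carries one hydrogen.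

The two ends of the three-atom chain attach to the two carbons of the triple bond: the new bonds C1-C2 and O4-C8 form in the same step. In that step C1-S3 drops to a single bond and C2-C8 drops to a double bond. S3 and O4 stay joined, and every pair of atoms bonded in the reactants is still bonded in the product.

The product is `FC(F)(F)[C:2]1=[CH:8][O:4][S:3][C@@H:1]1Cc1ccccc1`, a neutral molecule with a five-membered ring of three carbons, one sulfur and one oxygen. Going round the ring, C1 is bonded to S3, S3 to O4, O4 to C8, C8 to C2 by the double bond, and C2 back to C1. The trifluoromethyl group ends up on C2, a doubly bonded ring carbon next to C1. The hydrogen of C8 stays on that carbon, which now also bears O4. The benzyl group and the hydrogen of C1 stay on C1, which is a stereocentre in the product as drawn.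

49 reactions that we have computed ourselves make up a card of this reaction's class: each, as drawn, a 1,3-dipolar cycloaddition of a sulfine (a thiocarbonyl oxide) to an alkyne, each with a path that joins its two ends; all of them are computed here along the path that bonds the substituted carbon of the alkyne to the carbon end of the dipole, and vary in the group trans to the oxygen on the thiocarbonyl S-oxide's hydrogen-bearing carbon and in the group on the triple bond. Energies are electronic energies at ωB97M-V/def2-TZVP//B3LYP-D3(BJ)/def2-SVP in the gas phase; a barrier counts from the separated molecules. From 14.8 kcal/mol to 23.4 kcal/mol run the middle eight tenths of the card's barriers; the median of all is 16.8 kcal/mol. The card's test on itself: each member is left out in turn and given the median of the others; the mean absolute error is 2.6 kcal/mol, and 53% of the estimates lie within two kcal/mol. This reaction's own estimate, made without it, is 16.9 kcal/mol. Computed for this reaction itself, the barrier is 15.8 kcal/mol. This barrier lies inside the span in which eight of ten of the card's barriers lie. The estimate missed by 1.1 kcal/mol, too high; that is smaller than the card's mean error of 2.6 kcal/mol. At the saddle point, C1-C2: between 2.29 Å and 2.43 Å in eight of ten of the card's reactions, 2.35 Å by the card's estimate, 2.33 Å in the calculation; O4-C8: between 1.92 Å and 2.09 Å in eight of ten of the card's reactions, 2.02 Å by the card's estimate, 2.02 Å in the calculation. Judged by how far the bond changes have come, the transition state is early.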